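The diene `CC[C:8]([CH:6]=[CH2:4])=[CH2:3]` carries its ethyl group on C8. C3 is the methylene end right beside that carbon, and C4 is the other methylene end, joined to C6. The dienophile `CO/[CH:9]=[CH:2]/C#N` has a methoxy group on C9 and a cyano group on C2, and those two carbons share the double bond. Both partners are unsymmetrical at their reacting ends, so two pairings exist.

Para pairing, drawn for the exo case: `CC[C:8]([CH:6]=[CH2:4])=[CH2:3].CO/[CH:9]=[CH:2]/C#N>>CC[C:8]1=[CH:6][CH2:4][C@H:2](C#N)[C@@H:9](OC)[CH2:3]1`. Here C4-C2 and C3-C9 form. Meta pairing, again for exo: `CC[C:8]([CH:6]=[CH2:4])=[CH2:3].CO/[CH:9]=[CH:2]/C#N>>CC[C:8]1=[CH:6][CH2:4][C@@H:9](OC)[C@H:2](C#N)[CH2:3]1`. Here C4-C9 and C3-C2 form. Either way C6-C8 rises to a double bond, while C4-C6, C8-C3 and C2-C9 drop to single bonds. The product ring has six atoms in both pairings. Counting round that ring, the para pairing puts C2 three ring bonds from C8 on either side, and the meta pairing puts C2 two ring bonds from C8, with C3 between them. Each pairing also comes as endo and as exo, named by the cyano group, which gives four paths from the same starting structures: exo para, exo meta, endo meta, endo para. At every transition state the reacting atoms form a ring of six atoms.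

Convention for the progress figures: bond orders are Wiberg bond orders in the IAO basis, at B3LYP-D3(BJ)/def2-SVP. So, for each path: how long are the two new bonds at the transition state, and how far has each come? How high is the barrier? Do the four barriers separate by pairing, by endo and exo, or at all?

Start with exo para. C4-C2 at the transition state of the exo para path, 2.35 Å, is longer than C3-C9, 2.08 Å. In progress terms, C4-C2 stands at 33% of its change in bond order at the transition state of the exo para path, and C3-C9 stands at 46% of its change in bond order. Now the height of this transition state, with the convention for every energy here: unless something else is named, barriers are counted from the separated molecules and given in electronic energy, in the gas phase, at ωB97M-V/def2-TZVP//B3LYP-D3(BJ)/def2-SVP. This path has a barrier on the exo para path of 25.4 kcal/mol in electronic energy above the separated molecules at ωB97M-V/def2-TZVP//B3LYP-D3(BJ)/def2-SVP in the gas phase.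

Exo meta next, with the pairing swapped. C4-C9 at the transition state of the exo meta path, 2.11 Å, is shorter than C3-C2, 2.31 Å. Here C4-C9 stands at 44% of its change in bond order at the transition state of the exo meta path, and C3-C2 stands at 35% of its change in bond order. This path comes to a barrier on the exo meta path of 26.3 kcal/mol in electronic energy above the separated molecules at ωB97M-V/def2-TZVP//B3LYP-D3(BJ)/def2-SVP in the gas phase.

Endo meta carries the same pairing. C3-C2 at the transition state of the endo meta path, 2.27 Å, is longer than C4-C9, 2.16 Å. Here C4-C9 stands at 41% of its change in bond order at the transition state of the endo meta path, and C3-C2 stands at 36% of its change in bond order. The path shows a barrier on the endo meta path of 27.0 kcal/mol in electronic energy above the separated molecules at ωB97M-V/def2-TZVP//B3LYP-D3(BJ)/def2-SVP in the gas phase.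

Endo para returns to the para pairing. C4-C2 at the transition state of the endo para path, 2.29 Å, is longer than C3-C9, 2.14 Å. Here C4-C2 stands at 35% of its change in bond order at the transition state of the endo para path, and C3-C9 stands at 43% of its change in bond order. This path has a barrier on the endo para path of 26.3 kcal/mol in electronic energy above the separated molecules at ωB97M-V/def2-TZVP//B3LYP-D3(BJ)/def2-SVP in the gas phase.

Set side by side, the paths span a range of 1.6 kcal/mol between the lowest and the highest value of the barrier in electronic energy above the separated molecules at ωB97M-V/def2-TZVP//B3LYP-D3(BJ)/def2-SVP in the gas phase in the series. Now the two para paths: the barrier in electronic energy above the separated molecules at ωB97M-V/def2-TZVP//B3LYP-D3(BJ)/def2-SVP in the gas phase of the exo para path and that of the endo para path lie 0.9 kcal/mol apart, which counts as about the same. For this pair, the exo para path and the endo para path lie too close to name a winner. Exo meta beside exo para: the barrier in electronic energy above the separated molecules at ωB97M-V/def2-TZVP//B3LYP-D3(BJ)/def2-SVP in the gas phase of the exo meta path and that of the exo para path lie 0.9 kcal/mol apart, which counts as about the same. Endo meta beside exo para: from the endo meta path to the exo para path the barrier in electronic energy above the separated molecules at ωB97M-V/def2-TZVP//B3LYP-D3(BJ)/def2-SVP in the gas phase goes down by 1.6 kcal/mol, from 27.0 kcal/mol to 25.4 kcal/mol.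

Where on each path does the transition state stand? The transition state is early in all four paths. And the products of the four paths? In rising order of the reaction energy in electronic energy between the separate, relaxed molecules of the two sides at ωB97M-V/def2-TZVP//B3LYP-D3(BJ)/def2-SVP in the gas phase: the endo para path, -42.1 kcal/mol, and the exo para path, -42.1 kcal/mol, and the endo meta path, -41.8 kcal/mol, and the exo meta path, -41.8 kcal/mol, about the same.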